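`CC(C)(C)[C@H:4]1[CH:2]=[CH:9][CH2:3][C:5](=O)[O:8]1`

What can be read off the drawing before anything is assumed? C4 carries a tert-butyl group and one hydrogen, and it is bonded to the ring oxygen O8 and to the alkene carbon C2. C3 is a methylene group, with the alkene carbon C9 on one side and the carbonyl carbon C5 on the other. C5 holds a carbonyl oxygen and is bonded to O8. The drawn ring has six atoms. Walking round it, one meets C4, C2, C9, C3, C5 and O8. The step drawn here, read from left to right, is a retro-hetero-Diels-Alder loss of carbon dioxide from a 3,6-dihydro-2-pyranone to a diene.

What has to change? C3-C5 breaks and C4-O8 breaks. C3-C9 rises to a double bond, C2-C4 rises to a double bond, O8-C5 rises to a double bond, and C9-C2 drops to a single bond. The products are the diene `[CH2:3]=[CH:9]/[CH:2]=[CH:4]/C(C)(C)C` and carbon dioxide, `O=[C:5]=[O:8]`. Which of these bonds touch the carbon with the tert-butyl group? C4-O8 and C2-C4 both start there. C3-C5 and C3-C9 share the methylene carbon, and C3-C5 and O8-C5 share the carbonyl carbon.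

That list names the changes and leaves open how they happen. What might one expect from the structures alone? The forecaster reasoned that the bonds would change in one stage through a single transition state, with no intermediate. It expected C4-O8 to run ahead of C3-C5. It argued that stretching C4-O8 would build partial positive character on C4, which the alkyl substituent and the adjacent alkene should stabilize. It thought that the oxygen end should accept negative character readily. The forecaster reasoned that nothing on the methylene C3 would help early cleavage of C3-C5. The forecaster judged that the transition state would be central. It reasoned that a step leading to carbon dioxide and a conjugated diene should run downhill and should place the transition state before the midpoint. It thought that stretching a carbon-carbon bond would keep the transition state from being very early. The forecaster reasoned that such rings should need real heating but nothing extreme. It judged that the substituent on C4 should bring the barrier down a little.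

Those are expectations, and each of them needs a number to test it. The terms of those numbers have to be clear at the start: unless something else is named, an energy here is an electronic energy at B3LYP-D3(BJ)/def2-SVP in the gas phase, and a barrier is counted from the minimum at the reactant end of the path. For the bonds, the bond orders are of Wiberg's kind, in the IAO basis and the charges are IAO charges.

Which quantities can test a claim about the bonds? The lengths and bond orders of the two that break, read at definite places on the path. On the climb, the ring's two breaking bonds are the place to look: 4% into the stretch of the path in which the bonds change, the electronic energy at B3LYP-D3(BJ)/def2-SVP in the gas phase stands at 13.8 kcal/mol above the minimum at the reactant end of the path; C3-C5 is 1.53 Å long (bond order 0.94), C4-O8 is 1.64 Å long (0.81).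

One place on the climb tells nothing about the top. How high does the path go? The calculation finds a barrier in electronic energy above the minimum at the reactant end of the path at B3LYP-D3(BJ)/def2-SVP in the gas phase that comes to 36.7 kcal/mol. Beside it stands a barrier in electronic energy above the minimum at the reactant end of the path at ωB97M-V/def2-TZVP//B3LYP-D3(BJ)/def2-SVP in the gas phase that comes to 42.7 kcal/mol. As for the height, the blind forecast of 38.0 kcal/mol for the barrier in electronic energy above the minimum at the reactant end of the path at B3LYP-D3(BJ)/def2-SVP in the gas phase was 1.3 kcal/mol too high, which counts as a hit.

A height alone gives no position. Where along the stretch does the top sit? The transition state comes at 56% of the stretch of the path in which the bonds change. The blind forecast that the transition state would be central holds: judged by how far the bond changes have come, the transition state is central.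

A single place on the path cannot tell how the two breaking bonds share out the change. What has to be known is where each of them passes the middle of its own change. On the computed path, C4-O8 reaches half of its change at 41% of the stretch of the path in which the bonds change, and C3-C5 reaches half of its change at 63% of that stretch. Does the saddle point tell the same story? C4-O8 is further along than C3-C5 at the transition state. Turning to the sequence, the blind forecast that C4-O8 would change before C3-C5 along the path holds: along the path C3-C5 lags behind C4-O8. Is there a pause between the two changes, an intermediate on the way? The forecast that the path would run in one stage holds: along the path the bonds change in one stage.

One check remains, on the far side of the top. How much of the two bonds is left there? The same pair is the place to look: 76% into the stretch of the path in which the bonds change, the electronic energy at B3LYP-D3(BJ)/def2-SVP in the gas phase stands at 30.8 kcal/mol above the minimum at the reactant end of the path; C3-C5 is 2.07 Å long (bond order 0.27), C4-O8 is 2.37 Å long (0.07). At 76% of that stretch the path is not yet at its end: the energy there lies 29.2 kcal/mol above the minimum at the product end of the path. The step as a whole carries a reaction energy of 1.6 kcal/mol in electronic energy between the minima at the two ends of the path at B3LYP-D3(BJ)/def2-SVP in the gas phase.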